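`O=c1o[cH:5][cH:3][cH:8][cH:2]1.FC(F)(F)c1ccc([C:4]#[CH:7])cc1>>O=C1O[C@H:5]2[CH:3]=[CH:8][C@@H:2]1[C:4](c1ccc(C(F)(F)F)cc1)=[CH:7]2`

`O=c1o[cH:5][cH:3][cH:8][cH:2]1.[CH:4]#[CH:7]>>O=C1O[C@H:5]2[CH:3]=[CH:8][C@@H:2]1[CH:4]=[CH:7]2`

Taken from left to right as drawn, each of the two reactions is a Diels-Alder reaction of a 2-pyrone with an alkyne.

The 4-(trifluoromethyl)phenyl member and the hydrogen member have the same pyrone on the left-hand side: `O=c1[cH:2][cH:8][cH:3][cH:5]o1`, a ring that contains an ester group. In this ring C2 is bonded to the carbonyl carbon and C5 to the ring oxygen, and C8 and C3 stand between C2 and C5. The second molecule on the left-hand side is an alkyne with the triple bond C4-C7: `[CH:7]#[C:4]c1ccc(C(F)(F)F)cc1` in the 4-(trifluoromethyl)phenyl member and `[CH:4]#[CH:7]` in the hydrogen member. The right-hand side is one molecule in each case: `O=C1O[C@H:5]2[CH:3]=[CH:8][C@@H:2]1[C:4](c1ccc(C(F)(F)F)cc1)=[CH:7]2` and `O=C1O[C@H:5]2[CH:3]=[CH:8][C@@H:2]1[CH:4]=[CH:7]2`. In both reactions the new bonds are C2-C4 and C5-C7, and no link between two atoms is gone. C2-C8 drops to a single bond, and C3-C5 drops to a single bond. C8-C3 rises to a double bond, and C4-C7 drops from a triple to a double bond. Each product is a bridged bicycle, in which three bridges of two atoms each connect two bridgehead carbons. C2 and C5 are the bridgeheads; C8-C3, C4-C7 and the ester group are the bridges. The one changed group stands on C4: a 4-(trifluoromethyl)phenyl group in the 4-(trifluoromethyl)phenyl member, a hydrogen atom in the hydrogen member. On both sides it sits directly on an atom whose bonds change: on the left-hand side on an alkyne carbon, on the right-hand side on the alkene carbon bonded to C2. Within the 4-(trifluoromethyl)phenyl group, the trifluoromethyl group stands further off, on the ring carbon para to the one bonded to C4.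

Reaction energies are ranked with their signs, the more negative being the lower, and not ranked at 1.0 kcal/mol or less apart; only the kind of energy changes; level and medium stay B3LYP-D3(BJ)/def2-SVP and the gas phase; both reaction energies are defined alike: the difference between the separate, relaxed molecules of the two sides, with the left-hand side subtracted; reactants and products keep the structures optimised at B3LYP-D3(BJ)/def2-SVP, where their harmonic frequencies are computed as well; in the free energies the temperature is 298.15 K and each molecule is an ideal gas at 1 atm; two molecules end as one in both reactions: translation and rotation are given up for vibration, a loss of entropy that the free energy counts and the electronic energy does not.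

The 4-(trifluoromethyl)phenyl member's reaction energy in electronic energy amounts to -36.4 kcal/mol, the hydrogen member's to -37.4 kcal/mol; with a difference of 1.0 kcal/mol no lower member is named.

In free energy the reaction energy of the 4-(trifluoromethyl)phenyl member is -18.3 kcal/mol and that of the hydrogen member -21.4 kcal/mol; the two differ by 3.1 kcal/mol, with the hydrogen member the lower.

Subtracting the 4-(trifluoromethyl)phenyl member's reaction energy from the hydrogen member's gives the energy of a formal exchange: the hydrogen member's reaction forwards, the 4-(trifluoromethyl)phenyl member's backwards.

The 4-(trifluoromethyl)phenyl member's reaction energy shifts by +18.1 kcal/mol between electronic energy and free energy; the hydrogen member's shifts by +16.0 kcal/mol; the difference reads -1.0 kcal/mol in electronic energy and -3.1 kcal/mol in free energy and so changes by 2.1 kcal/mol.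

Within the class (533 counted pairs from 315 reactions), a pair's difference changes by a median of 0.6 kcal/mol, against 17.9 kcal/mol for a reaction energy alone, both as sizes; in eight pairs out of ten the change is 1.9 kcal/mol or less; a lower member is named in electronic energy in 414 pairs; in free energy that member stays lower in 359, gives way in 2, and the call is too close in 53; this pair is one of the pairs counted for the class.

For a pair of the class that was not counted, the difference in electronic energy is kept as the estimate in free energy, with 1.9 kcal/mol either way covering eight cases out of ten; in 359 of the 414 ranked pairs the lower member stays the same; for a single reaction energy the median shift is 17.9 kcal/mol: at least twice a difference's 0.6 kcal/mol; whether the harmonic treatment is right in itself, these counts do not say.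

Carried over unchanged, this pair's difference would be off by 2.1 kcal/mol, outside the 1.9 kcal/mol allowed; the call is too close in electronic energy; in free energy the lower reaction energy belongs to the hydrogen member.

How often such an estimate holds was counted on some computed cases of the class; for further cases it may hold less often.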